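In `C/[N:3]=[CH:2]/[O:9][c:5]1ccc(C2CCC2)cn1>>C[N:3]([CH:2]=[O:9])[c:5]1ccc(C2CCC2)cn1`, the bond C5-N3 has to form and the bond C5-O9 has to break. C5 is a carbon of the six-membered ring, next to the ring nitrogen. It holds O9 on the left of the arrow and N3 on the right. In the reactant, the chain C5, O9, C2, N3 joins that ring carbon to the nitrogen that has to reach it.

What has to change around C2? As drawn, O9-C2 rises to a double bond and C2-N3 drops to a single bond, and O9 ends as the oxygen of a formyl group on N3. The methyl group stays on N3, and the four-membered ring stays in its place on the six-membered ring. Reactant and product are isomers: no atom enters or leaves.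

As drawn, from left to right, this step is a Chapman rearrangement.

How high is the barrier of this step? One saddle point can carry several numbers, all correct, and each of them needs its convention. Unless something else is named, an energy here is an electronic energy at ωB97M-V/def2-TZVP on geometries from B3LYP-D3(BJ)/def2-SVP in the gas phase and a barrier is counted from the reactant at its lowest located minimum. In the calculation, the step faces a barrier that comes to 41.0 kcal/mol in electronic energy above the reactant at its lowest located minimum at ωB97M-V/def2-TZVP//B3LYP-D3(BJ)/def2-SVP in the gas phase.

Does that number belong to the saddle point alone, or also to the level that prices it? The structures can stay as they are while the energy is evaluated anew. With the saddle point and the minima on both sides kept as optimised at B3LYP-D3(BJ)/def2-SVP, the barrier in electronic energy above the reactant at its lowest located minimum in the gas phase comes to 41.1 kcal/mol at B3LYP-D3(BJ)/def2-SVP, 44.2 kcal/mol at M06-2X/def2-TZVP, 41.1 kcal/mol at ωB97X-D/6-311+G(d,p), 42.1 kcal/mol at ωB97X-D/def2-SVP and 41.0 kcal/mol at ωB97M-V/def2-TZVP.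

What separates each of these values from the energy of the geometry's own level? Here is one case. In electronic energy in the gas phase, the change from B3LYP-D3(BJ)/def2-SVP to M06-2X/def2-TZVP//B3LYP-D3(BJ)/def2-SVP raises the barrier, counted from the reactant at its lowest located minimum, by 3.1 kcal/mol. For a second case on the same structures, in electronic energy in the gas phase, the change from B3LYP-D3(BJ)/def2-SVP to ωB97X-D/6-311+G(d,p)//B3LYP-D3(BJ)/def2-SVP moves the barrier, counted from the reactant at its lowest located minimum, by 0.0 kcal/mol: the two values count as about the same.

Where does the step lead, once C5-N3 stands and C5-O9 is gone? The step carries a reaction energy of -24.9 kcal/mol in electronic energy between the minima at the two ends of the path at B3LYP-D3(BJ)/def2-SVP in the gas phase. The step has a reaction energy of -20.9 kcal/mol in electronic energy between the minima at the two ends of the path at ωB97M-V/def2-TZVP//B3LYP-D3(BJ)/def2-SVP in the gas phase.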